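`O=[N+]([O-])c1cccc(-c2ccc[c:2]([N+:3]#[C-:1])c2)c1`

Which groups sit on or next to the reacting atoms? C2 is a carbon of a benzene ring, and it bears N3, which holds the terminal atom C1 by a triple bond. N3 carries a formal positive charge and C1 a formal negative charge. Each of the two ring neighbours of C2 is a carbon bearing one hydrogen. With labels on the reacting atoms, the step is `O=[N+]([O-])c1cccc(-c2ccc[c:2]([N+:3]#[C-:1])c2)c1>>O=[N+]([O-])c1cccc(-c2ccc[c:2]([C:1]#[N:3])c2)c1`. As drawn, from left to right, this step is a rearrangement of an isocyanide to a nitrile.

What does the rest of the molecule hold? The ring with C2 is one half of a biphenyl. One ring carbon stands between C2 and the carbon that carries the second benzene ring, a meta relation. The second ring bears a nitro group, also meta to the bond between the two rings. That group is attached to neither C2 nor N3, and its own formal charges stand unchanged on both sides of the reaction.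

Which bonds change? One bond forms and one breaks: C2-C1 forms, and C2-N3 breaks. The triple bond between the two atoms of the migrating group is drawn on both sides.

What is new in the product? In `O=[N+]([O-])c1cccc(-c2ccc[c:2]([C:1]#[N:3])c2)c1`, the new bond ties C2 to C1, so the ring now bears a cyano group through its carbon. N3 has become the terminal atom, and C1 and N3 are both uncharged as drawn.

On geometries from B3LYP-D3(BJ)/def2-SVP throughout: electronic energies in the gas phase, with barriers from the reactant at its lowest located minimum. From B3LYP/def2-SVP to B3LYP-D3(BJ)/def2-SVP this step's barrier goes from 41.9 kcal/mol to 42.2 kcal/mol: by +0.3 kcal/mol. For that change the class's median is +0.2 kcal/mol over 192 steps computed alike; eight of ten lie between -0.1 kcal/mol and +0.4 kcal/mol; this step lies inside that span. A small median move, +0.2 kcal/mol: on a next step of this class computed alike allow for 0.3 kcal/mol around the barrier at B3LYP/def2-SVP with the median added: so near the sum came to the barrier at B3LYP-D3(BJ)/def2-SVP in eight of ten or more of these steps. On this step itself 41.9 kcal/mol with the median added gives 42.1 kcal/mol, 0.1 kcal/mol from the 42.2 kcal/mol at B3LYP-D3(BJ)/def2-SVP: within that allowance.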